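`CC(=O)Oc1ccc([C:1]2=[CH:5][C:3](=[O:6])[C:8](=[O:2])[O:7]2)cc1`

The five-membered ring of this molecule runs through C1, C5, C3, C8 and O7. C1 carries a benzene ring, and that benzene ring bears an acetate ester group in the para position. C1 also holds the ring oxygen O7 and is joined to C5 by a double bond. C5 carries one hydrogen and stands next to C3, whose carbonyl oxygen is O6. C8 is the neighbour of C3 on the other side, with O2 as its carbonyl oxygen, and O7 closes the ring from C8 back to C1. The two carbonyl groups therefore sit side by side, and C8 is bonded only to C3, O2 and O7.

The reaction as drawn is `CC(=O)Oc1ccc([C:1]2=[CH:5][C:3](=[O:6])[C:8](=[O:2])[O:7]2)cc1>>CC(=O)Oc1ccc([C:1]([CH:5]=[C:3]=[O:6])=[O:7])cc1.[C-:8]#[O+:2]`. The step drawn here, read from left to right, is a loss of carbon monoxide from a furan-2,3-dione to an alpha-oxoketene.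

Two bonds break: O7-C8 and C8-C3. C8 leaves the ring with O2 as carbon monoxide. In the open chain that remains, O7-C1 rises to a double bond, C5-C1 drops to a single bond and C3-C5 rises to a double bond; in the carbon monoxide, C8-O2 rises to a triple bond. C1 then carries the benzene ring and O7 as a ketone oxygen, while C3 carries O6 at the end of the ketene.

Throughout the path, energies are given in electronic energy at B3LYP-D3(BJ)/def2-SVP in the gas phase, unless something else is named, and a barrier is counted from the minimum at the reactant end of the path. For the bonds that change, bond orders are Wiberg bond orders in the IAO basis.

Look at C8 and its two ring neighbours, O7 and C3: at 3% of the stretch of the path in which the bonds change the electronic energy at B3LYP-D3(BJ)/def2-SVP in the gas phase is 6.2 kcal/mol above the minimum at the reactant end of the path, with O7-C8 at 1.49 Å (bond order 0.86), C8-C3 at 1.63 Å (0.83).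

Do O7-C8 and C8-C3 change together, or one after the other? Along the path C8-C3 lags behind O7-C8. O7-C8 reaches half of its change at 27% of the stretch of the path in which the bonds change, and C8-C3 reaches half of its change at 43% of that stretch.

Where does the transition state that takes C8 out of the ring lie? The transition state comes at 49% of that stretch. Judged by how far the bond changes have come at the transition state, 68% on average (under 40% early, over 60% late), the transition state is late; the per cent of the stretch says where it lies on the way, which is another measure. For the two ring bonds of C8, O7-C8 is further along than C8-C3 at the transition state.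

How high does that transition state stand? For the loss of C8 with O2, the calculation arrives at a barrier in electronic energy above the minimum at the reactant end of the path at B3LYP-D3(BJ)/def2-SVP in the gas phase that comes to 28.5 kcal/mol, and right beside it stands a barrier in electronic energy above the minimum at the reactant end of the path at ωB97M-V/def2-TZVP//B3LYP-D3(BJ)/def2-SVP in the gas phase that comes to 28.2 kcal/mol. The path runs in one stage.

Past the transition state, what remains of O7-C8 and C8-C3? At 77% of the stretch of the path in which the bonds change the electronic energy at B3LYP-D3(BJ)/def2-SVP in the gas phase is 25.9 kcal/mol above the minimum at the reactant end of the path, with O7-C8 at 2.31 Å (bond order 0.12), C8-C3 at 2.45 Å (0.12). The point at 77% of that stretch is not the path's end: its energy stands 6.6 kcal/mol above the minimum at the product end of the path. The step carries a reaction energy of 19.3 kcal/mol in electronic energy between the minima at the two ends of the path at B3LYP-D3(BJ)/def2-SVP in the gas phase.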